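In `C/[C:7]([C:3]#N)=[N:2]/[CH:6]=[CH2:5]>>C[C-:7]=[N+:2]=[CH:6][CH2:5][C:3]#N`, the bond to be made is C5-C3 and the bond to be broken is C7-C3. A carbon-carbon bond forms, a carbon-carbon bond breaks, a carbon-nitrogen single bond becomes a double bond and a carbon-carbon double bond becomes a single bond: this pattern the step shares with the other members of its class, steps that start from one molecule, all from a public data set, all recomputed alike. For the class it counts which bonds change and which of them share an atom, nothing else in the molecule; no member has more than 9 non-hydrogen atoms.

What does the reactant hold at its reacting atoms? It is an open chain in which C7 is double-bonded to N2, N2 is single-bonded to C6, and C6 is double-bonded to the terminal methylene carbon C5. C7 also bears a methyl group and the cyano group, which is attached through its carbon, C3. C6 bears one hydrogen and C5 bears two.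

Where does the cyano group end up? C3 is lost from C7 and gains its new bond at C5, the atom three bonds along the chain from C7.

What becomes of the bonds between those two ends? C6-C5 drops to a single bond, and C6-N2 rises to a double bond.

What is new in the product? It carries two formal charges and is neutral overall. N2 now has double bonds on both sides and a positive charge. C7 bears the methyl group and a negative charge. C5 is now a methylene carbon bearing the cyano group.

Gas phase, electronic energies, barriers from the minimum at the reactant end of the path; the geometries come from B3LYP-D3(BJ)/def2-SVP.

This step's barrier is 56.3 kcal/mol at M06-2X/def2-TZVP and 55.7 kcal/mol at ωB97M-V/def2-TZVP: it moves by -0.6 kcal/mol. Over 38 steps of the class, computed alike, that change has a median of +0.4 kcal/mol; its middle eight tenths run from -1.2 kcal/mol to +1.5 kcal/mol: this step lies inside that span. The class's median move is small, +0.4 kcal/mol, so it is the allowance that counts; for a next step computed alike expect the barrier at ωB97M-V/def2-TZVP within 1.6 kcal/mol of its barrier at M06-2X/def2-TZVP plus the class's median: in the class itself that held for eight of ten or more of the steps. For this step the sum of 56.3 kcal/mol and the median is 56.7 kcal/mol; the barrier at ωB97M-V/def2-TZVP is 55.7 kcal/mol, 1.0 kcal/mol away, within the allowance; without the median the distance is 0.6 kcal/mol; on this step the median added makes the miss larger, not smaller. The 38 steps counted include this step.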